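The bonds to be made and broken in `O=[C:6]=[CH:1]Cl.ClC=[C:5]=[O:4]>>O=[C:6]1[C@@H:1](Cl)/[C:5](=C/Cl)[O:4]1` run between the labelled atoms C1, C5, C6 and O4. The step drawn here, read from left to right, is a [2+2] cycloaddition of two ketenes to a 4-alkylidene beta-lactone (the diketene type). Both reactants are the same compound, chloroketene, and the labels tell its two copies apart. In `O=[C:6]=[CH:1]Cl`, C6 is the central ketene carbon: it carries a double bond to an unlabelled oxygen and a double bond to C1, and C1 bears one chlorine and one hydrogen. In `ClC=[C:5]=[O:4]`, C5 is the central ketene carbon: it carries a double bond to O4 and a double bond to an unlabelled carbon, and that unlabelled carbon bears one chlorine and one hydrogen. One molecule reacts through its carbon-carbon double bond, the other through its carbon-oxygen double bond. Two bonds form, C1-C5 and C6-O4, and each joins one molecule to the other. C1-C6 drops to a single bond, and C5-O4 drops to a single bond. C1 stays attached to C6, and C5 stays attached to O4. The double bond from C6 to its unlabelled oxygen and the double bond from C5 to its unlabelled carbon remain as drawn, as do the bonds to chlorine and hydrogen. The product holds a new four-membered ring, in the sequence C6, C1, C5, O4. In it, C6 is a carbonyl carbon bonded to the ring oxygen O4, C1 is a saturated stereocentre, and C5 bears an exocyclic double bond to the chlorine-bearing carbon, with its geometry defined in the drawing. Both barriers count from the separated molecules, at B3LYP-D3(BJ)/def2-SVP in the gas phase, with geometries and harmonic frequencies of that level; in this class two molecules meet at the saddle point. Added here is the change in zero-point energy, the energy that a molecule's vibrations keep even at absolute zero. 10.8 kcal/mol in electronic energy, 11.9 kcal/mol with zero-point energy: a correction of +1.1 kcal/mol. 272 reactions counted for the class: a median correction of +1.3 kcal/mol, four in five between +0.8 kcal/mol and +1.9 kcal/mol. Among these reactions a correction of +1.3 kcal/mol brought the electronic barrier to the one with zero-point energy, within a margin of 0.6 kcal/mol, in at least four cases in five. Here: 12.1 kcal/mol by the sum, 11.9 kcal/mol by the calculation: 0.2 kcal/mol apart, inside the margin.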